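`CCC(=O)[C:9]1=[CH:5][C@@H:1](C)[N:2]=[N:3][CH2:6]1`

What sits on the atoms that will matter? C1 carries a methyl group and a hydrogen, C6 is a plain methylene, and C9, bonded to C6 and doubly bonded to C5, carries the ketone side chain. N2 and N3 stand doubly bonded to each other, N2 on C1 and N3 on C6. The ring counts six atoms.

The step as drawn: `CCC(=O)[C:9]1=[CH:5][C@@H:1](C)[N:2]=[N:3][CH2:6]1>>CCC(=O)[C:9](/[CH:5]=[CH:1]/C)=[CH2:6].[N:2]#[N:3]`. The step drawn here, read from left to right, is a retro-Diels-Alder loss of dinitrogen from a 3,6-dihydropyridazine to a diene.

Two bonds break, C1-N2 and C6-N3. C5-C9 drops to a single bond, C1-C5 rises to a double bond, and so does C9-C6; N2-N3 rises to a triple bond.

What could anyone guess from the drawing alone? The forecaster reasoned that electrons moving in a closed loop would give one transition state with no intermediate, and that the path would run in one stage. The forecaster argued that the loss of dinitrogen would make the step strongly downhill, and that such a step should have an early transition state resembling the reactant. The forecaster thought that stretching C1-N2 would put partial radical or cationic character on a carbon bearing the methyl group, and that C1-N2 should loosen before C6-N3. The forecaster inferred a barrier from the mild heating that it mistakenly thought such rings should need (they are known to lose dinitrogen even below room temperature), and it judged that the acyl and methyl groups would lower that figure somewhat.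

Trust none of that yet. The level is B3LYP-D3(BJ)/def2-SVP in the gas phase and the energies are given in electronic energy, unless something else is named; a barrier is counted from the minimum at the reactant end of the path. By bond order is meant the Wiberg bond order in the IAO basis, by charge the IAO charge.

How long are C1-N2 and C6-N3 near the reactant end of the path? 2% into the stretch of the path in which the bonds change, the electronic energy at B3LYP-D3(BJ)/def2-SVP in the gas phase stands at 2.4 kcal/mol above the minimum at the reactant end of the path; C1-N2 is 1.62 Å long (bond order 0.84), C6-N3 is 1.55 Å long (0.90).

Does the path stop anywhere on the way? The blind forecast that the path would run in one stage holds: the path has a single stage.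

And where on that path is the transition state? The transition state comes at 26% of the stretch of the path in which the bonds change.

How much have C1-N2 and C6-N3 given way there? The blind forecast that the transition state would be early holds: the two breaking bonds have made 36% of their change in bond order at the transition state, on average: by that measure (under 40% early, over 60% late) it is early; where it lies on the way, in per cent of the stretch, is another measure.

How high is that crossing, then? The calculation gives a barrier in electronic energy above the minimum at the reactant end of the path at ωB97M-V/def2-TZVP//B3LYP-D3(BJ)/def2-SVP in the gas phase that comes to 11.0 kcal/mol. Beside it stands a barrier in electronic energy above the minimum at the reactant end of the path at B3LYP-D3(BJ)/def2-SVP in the gas phase that comes to 7.5 kcal/mol. The blind forecast of 28.0 kcal/mol for the barrier in electronic energy above the minimum at the reactant end of the path at B3LYP-D3(BJ)/def2-SVP in the gas phase came out 20.5 kcal/mol too high.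

Does either of C1-N2 and C6-N3 move ahead of the other? The blind forecast that C1-N2 would change before C6-N3 along the path has the numbers leaning in its favour: they put C1-N2 ahead, though not by enough on every measure for a firm call. Bond by bond, C1-N2 reaches half of its change at 31% of the stretch of the path in which the bonds change, and C6-N3 reaches half of its change at 38% of that stretch.

What remains of C1-N2 and C6-N3 further along? 73% into the stretch of the path in which the bonds change, the electronic energy at B3LYP-D3(BJ)/def2-SVP in the gas phase stands at 13.2 kcal/mol below the minimum at the reactant end of the path; C1-N2 is 2.32 Å long (bond order 0.10), C6-N3 is 2.27 Å long (0.12). At 73% of that stretch the path is not yet at its end: the energy there lies 18.7 kcal/mol above the minimum at the product end of the path. The whole step has a reaction energy in electronic energy between the minima at the two ends of the path at B3LYP-D3(BJ)/def2-SVP in the gas phase that comes to -31.9 kcal/mol.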